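`CO[c:2]1[cH:1][cH:6]o[cH:5]1.CNC(=O)[CH:7]=[CH2:3]`

Two carbon-carbon bonds have to be made in this step: C6-C3 forms and C5-C7 forms, and as drawn no bond is broken outright. The partners are the furan `CO[c:2]1[cH:1][cH:6]o[cH:5]1`, which carries a methoxy group on C2, and the acrylamide `[CH2:3]=[CH:7]C(=O)NC`, whose alkene carbons are C3 and C7, with the amide group on C7. With labels the step is `CO[c:2]1[cH:1][cH:6]o[cH:5]1.CNC(=O)[CH:7]=[CH2:3]>>CNC(=O)[C@H:7]1[C@H:5]2O[C@H:6]([CH:1]=[C:2]2OC)[CH2:3]1`. Within the furan, C6-C1 drops to a single bond and C2-C5 drops to a single bond, while C1-C2 rises to a double bond. In the alkene, C3-C7 drops to a single bond. The product `CNC(=O)[C@@H:7]1[CH2:3][C@H:6]2[CH:1]=[C:2](OC)[C@@H:5]1O2` keeps the furan oxygen as a bridge between C5 and C6.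

At the saddle point the reacting atoms form a ring of six atoms, in the exo arrangement, with the amide carbonyl group s-cis to the C3-C7 double bond. The saddle point and the minima on both sides were optimised at B3LYP-D3(BJ)/def2-SVP; every other level enters as a single point on those structures.

How high is the barrier at the level of the optimisation? What do the two other levels give for it? By how much does each differ from the first? One convention comes before the answers: unless something else is named, an energy here is an electronic energy at B3LYP-D3(BJ)/def2-SVP in the gas phase, and a barrier is counted from the separated molecules.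

For the barrier, keeping the structures of the saddle point and of the minima on both sides as B3LYP-D3(BJ)/def2-SVP gave them, the barrier in electronic energy above the separated molecules in the gas phase is 15.5 kcal/mol at B3LYP-D3(BJ)/def2-SVP, 17.2 kcal/mol at M06-2X/6-311+G(d,p) and 15.5 kcal/mol at M06-2X/6-31G(d).

The reaction energies belong in a separate paragraph. The level of the optimisation yields a -18.7 kcal/mol reaction energy in electronic energy between the separate, relaxed molecules of the two sides at B3LYP-D3(BJ)/def2-SVP in the gas phase. With the second level the calculation finds a -21.3 kcal/mol reaction energy in electronic energy between the separate, relaxed molecules of the two sides at M06-2X/6-311+G(d,p)//B3LYP-D3(BJ)/def2-SVP in the gas phase. The third level returns a -24.8 kcal/mol reaction energy in electronic energy between the separate, relaxed molecules of the two sides at M06-2X/6-31G(d)//B3LYP-D3(BJ)/def2-SVP in the gas phase.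

There remain the shifts of the barrier, taken in the same order of levels. Set against B3LYP-D3(BJ)/def2-SVP, M06-2X/6-311+G(d,p)//B3LYP-D3(BJ)/def2-SVP raises the barrier, counted from the separated molecules, by 1.7 kcal/mol, both in electronic energy in the gas phase. Set against B3LYP-D3(BJ)/def2-SVP, M06-2X/6-31G(d)//B3LYP-D3(BJ)/def2-SVP moves the barrier, counted from the separated molecules, by 0.0 kcal/mol, which counts as about the same, both in electronic energy in the gas phase.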